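Two molecules, one new ring. The forecaster thought at once of a cycloaddition in which both new bonds are made in one transition state. I want to retell that reasoning before I look at anything else.

I fix the names to begin with: partner A is `[CH2:3]=[N+:9](C)[N-:4]C(=O)C(F)(F)F`, which bears C3, N4 and N9, and partner B is `[CH:6]#[C:5]Br`, which bears C5 and C6. The drawn structures tell me what has to happen. C3 is the methylene carbon on the cationic nitrogen N9. N4 is the anionic nitrogen, and it carries the trifluoroacetyl group. C5 bears the bromine, C6 bears a hydrogen. C3-C5 forms. N4-C6 forms. The product `CN1CC(Br)=CN1C(=O)C(F)(F)F` is a five-membered ring that keeps one double bond.

Now the forecast. The forecaster reasoned that the trifluoroacetyl group would pull electron density out of partner A. It thought that the bromine would polarise the alkyne and that the bromine-bearing carbon would be the more electrophilic end. The forecaster mistakenly assumed that the carbon end of partner A would carry the nucleophilic character, which in an azomethine imine like this one belongs to the terminal nitrogen, N4. So it expected the carbon-carbon contact to be the shorter of the two at the saddle point, and it expected the contact from the acylated nitrogen to be the longer one. On the barrier, the forecaster argued that neither partner would be a strong donor, so the electronic cost should be moderately high for a reaction of this kind. It expected a further entropic penalty from joining two free molecules in the gas phase. On the look of the saddle point, the forecaster pictured bond formation as substantial yet incomplete, with the alkyne expected to be only partly bent. From that it guessed a central transition state.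

That is the forecast. I turn to the calculation, geometry first.

I start with the carbon-carbon contact. The optimised saddle point has a C3-C5 distance of 2.23 Å at the transition state. On this length, the forecast of 2.15 Å for C3-C5 came out 0.08 Å too short, which counts as a hit.

Next the nitrogen end. Here the same structure has an N4-C6 distance of 2.34 Å. The forecast of 2.40 Å for N4-C6 came out 0.06 Å too long, which counts as a hit.

For scale I note where these contacts end up. The ring closes with a C3-C5 distance of 1.51 Å at the product end of the path and an N4-C6 distance of 1.41 Å.

Is it a true saddle point? The frequency analysis yields a single imaginary frequency of 346i cm-1. And as to the path, the path has a single stage.

How far have the bonds come? I need a convention before I ask: charges are IAO charges and bond orders are Wiberg bond orders in the IAO basis, at B3LYP-D3(BJ)/def2-SVP. For the carbon-carbon bond, C3-C5 has made 29% of its change in bond order at the transition state. For the other one, N4-C6 has made 21% of its change in bond order. I commit to one figure for both: on average the two forming bonds stand at 25% of their change in bond order. As to where that places the saddle point, the blind forecast that the transition state would be central does not hold: the saddle point is early.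

Now the energies, and again a convention comes before them: energies are given in free energy (harmonic, 1 atm) at ωB97M-V/def2-TZVP//B3LYP-D3(BJ)/def2-SVP in the gas phase, unless something else is named, and a barrier is counted from the separated molecules. I look at the end of the reaction before the climb. The ring formation comes with a -47.0 kcal/mol reaction energy in free energy (harmonic, 1 atm) between the separate, relaxed molecules of the two sides at ωB97M-V/def2-TZVP//B3LYP-D3(BJ)/def2-SVP in the gas phase.

What does the climb consist of? In the split into distortion and interaction, the 12.3 kcal/mol of electronic energy to distort partner A, the 9.3 kcal/mol of electronic energy to distort partner B and the electronic interaction energy of -15.2 kcal/mol between them add up to the barrier of 6.4 kcal/mol in electronic energy above the separated molecules at B3LYP-D3(BJ)/def2-SVP in the gas phase.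

One question is left, the one that was put to the forecaster. The calculation finds a barrier of 24.6 kcal/mol in free energy (harmonic, 1 atm) above the separated molecules at ωB97M-V/def2-TZVP//B3LYP-D3(BJ)/def2-SVP in the gas phase. Set against that number, the blind forecast of 29.0 kcal/mol for the barrier in free energy (harmonic, 1 atm) above the separated molecules at ωB97M-V/def2-TZVP//B3LYP-D3(BJ)/def2-SVP in the gas phase came out 4.4 kcal/mol too high.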